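On seeing `FC(F)(F)[C:2]1=[C:9](c2ncco2)[C@@H:8]2CC[C@H:3]1[C:4]2=[O:1]>>[O+:1]#[C-:4].FC(F)(F)[C:2]1=[CH:3]CC[CH:8]=[C:9]1c1ncco1`, the forecaster pictured C4 as the one-carbon bridge of a bridged bicyclic ketone. As drawn, from left to right, this step is a cheletropic loss of carbon monoxide from a cyclic ketone to a diene. C4 carries O1 and is bonded to the bridgeheads C3 and C8. The ring double bond joins C2, which bears the trifluoromethyl group, to C9, which bears the oxazolyl ring. Two methylene carbons complete the link between C3 and C8. On going to the diene `FC(F)(F)[C:2]1=[CH:3]CC[CH:8]=[C:9]1c1ncco1` and carbon monoxide `[C-:4]#[O+:1]`, C8-C4 and C3-C4 break, C8-C9 rises to a double bond, C2-C3 rises to a double bond, C4-O1 rises to a triple bond, and C9-C2 drops to a single bond.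

The forecaster reasoned that both bonds from C4 would break in one concerted event. It reasoned, mistakenly, that their two electron pairs would flow into the ring to give a conjugated diene; in fact one leaves as the lone pair on C4, and only the other flows into the ring. The trifluoromethyl group on C2 was thought to withdraw electron density from the ring alkene and slightly disfavour that flow. The oxazolyl ring on C9 should accept some conjugation at the transition state and partly compensate. With different substituents at the two ends of the alkene, the forecaster expected a somewhat asynchronous transition state. The forecaster expected C8-C4 to stretch further than C3-C4 because that bond would stand nearer the better-conjugating oxazolyl ring. The forecaster inferred its barrier from the heating that unsubstituted parent systems would need. It judged that such a barrier and an exergonic outcome should leave the transition state central, neither early nor late.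

The computed saddle point has a single imaginary frequency of 480i cm-1, and the path has a single stage. Energies come next: what follows is free energy (harmonic, 1 M) at B3LYP-D3(BJ)/def2-TZVP on geometries from B3LYP-D3(BJ)/def2-SVP in the gas phase wherever nothing else is named, with each barrier counted from the minimum at the reactant end of the path. The climb out of the bicyclic ketone `O=C1[C@H]2CC[C@@H]1C(C(F)(F)F)=C2c1ncco1` comes to a 29.7 kcal/mol barrier in free energy (harmonic, 1 M) above the minimum at the reactant end of the path at B3LYP-D3(BJ)/def2-TZVP//B3LYP-D3(BJ)/def2-SVP in the gas phase. The blind forecast of 32.0 kcal/mol for the barrier in free energy (harmonic, 1 M) above the minimum at the reactant end of the path at B3LYP-D3(BJ)/def2-TZVP//B3LYP-D3(BJ)/def2-SVP in the gas phase was 2.3 kcal/mol too high. Carbon monoxide and the diene complete the path, with a reaction energy of -2.4 kcal/mol in free energy (harmonic, 1 M) between the minima at the two ends of the path at B3LYP-D3(BJ)/def2-TZVP//B3LYP-D3(BJ)/def2-SVP in the gas phase.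

Attention now turns to the two bonds from the carbonyl carbon. The ketone has C8-C4 at 1.55 Å at the reactant end of the path and C3-C4 at 1.55 Å. The optimised transition state has C8-C4 at 2.04 Å at the transition state. The forecast of 2.28 Å for C8-C4 was 0.24 Å too long. For the other bond to the bridgehead, the structure has C3-C4 at 2.20 Å. The forecast of 2.12 Å for C3-C4 was 0.08 Å too short, which counts as a hit. Set beside each other, C8-C4 at the transition state, 2.04 Å, is shorter than C3-C4, 2.20 Å. The forecast that C8-C4 would stretch further than C3-C4 does not hold. In the motion across the saddle point, C8-C4 makes up 64% of the stretching of the two breaking bonds in the imaginary mode, and C3-C4 makes up 36% of the stretching of the two breaking bonds in the imaginary mode.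

Bonding at the same geometry comes from a second kind of number: charges are IAO charges and bond orders are Wiberg bond orders in the IAO basis, at B3LYP-D3(BJ)/def2-SVP. Of the two bonds to the departing carbon, the bond order of C8-C4 at the transition state, 0.43, is larger than that of C3-C4, 0.33. The six-membered ring has C8-C9 with a bond order of 1.32 at the transition state, C2-C3 with a bond order of 1.42 and C9-C2 with a bond order of 1.30. The departing carbonyl unit has C4-O1 with a bond order of 2.27. Charges on the same atoms complete the view. The carbonyl carbon carries 0.40 e on C4 at the reactant end of the path and 0.20 e on C4 at the transition state. One bridgehead carries -0.15 e on C8 at the reactant end of the path and -0.09 e on C8 at the transition state. The other bridgehead carries -0.16 e on C3 at the reactant end of the path and -0.10 e on C3 at the transition state.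

How far has the step come at the saddle point? C8-C4 has covered 54% of the way to its product bond order, and C3-C4 has covered 64% of the way to its product bond order. On average the two breaking bonds stand at 59% of their change in bond order. The pair of breaking bonds shows a synchronicity of 0.91 at the transition state. The blind forecast that the transition state would be central holds: this is a central transition state.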